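Take a look at this ring with me: `C[C:6]1=[C:4](c2ccc(F)cc2)[CH2:1][O:7][S@@:3](=O)[CH2:8]1`. Walk round it and you count six ring atoms. C6 carries a methyl group and is double-bonded to C4, and C4 carries a para-fluorophenyl group. Next to C4 sits C1, a methylene carbon bonded to O7. Next to C6 sits C8, also a methylene carbon, bonded to S3. O7 and S3 are bonded to each other, and S3 also bears a doubly bonded oxygen of its own.

What can leave this ring? Two ring bonds tie the sulfur and its two oxygens to the carbon skeleton: C8-S3 and C1-O7. Cut both and you have sulfur dioxide on one side and a chain of four carbons on the other. Here is the change as drawn: `C[C:6]1=[C:4](c2ccc(F)cc2)[CH2:1][O:7][S@@:3](=O)[CH2:8]1>>C[C:6]([C:4](c1ccc(F)cc1)=[CH2:1])=[CH2:8].O=[S:3]=[O:7]`. C8-S3 breaks and C1-O7 breaks in the same step. C8-C6 rises to a double bond, C4-C1 rises to a double bond, and C6-C4 drops to a single bond. O7-S3 gains double-bond character. What you get is a diene with the methyl group on C6 and the fluorinated ring on C4.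

Where, then, is the fork? It lies in the name alone: both paths change the same bonds, and both end in `C=C(C)C(=C)c1ccc(F)cc1` and `O=[S:3]=[O:7]`. On both, the reacting atoms at the transition state form a ring of six atoms. One path goes by the name endo, the other by exo. The exo path is drawn from `C[C:6]1=[C:4](c2ccc(F)cc2)[CH2:1][O:7][S@:3](=O)[CH2:8]1`, where the mark at S3 has the opposite sense. The two drawings of the reactant are mirror images, and either enantiomer can take either path.

Two questions stand open. How high is the barrier on each path? And what, at the transition state, tells the endo structure from the exo structure?

Let us put energies on this. What follows is electronic energy at ωB97M-V/def2-TZVP on geometries from B3LYP-D3(BJ)/def2-SVP in the gas phase wherever nothing else is named, with each barrier counted from the reactant at its lowest located minimum. How do the two sides of each path compare? The reaction energy in electronic energy between the separate, relaxed molecules of the two sides at ωB97M-V/def2-TZVP//B3LYP-D3(BJ)/def2-SVP in the gas phase on the endo path, 10.4 kcal/mol, and that on the exo path, 10.4 kcal/mol, are about the same. And how high do the transition states stand? From the endo path to the exo path the barrier in electronic energy above the reactant at its lowest located minimum at ωB97M-V/def2-TZVP//B3LYP-D3(BJ)/def2-SVP in the gas phase goes up by 4.1 kcal/mol, from 22.8 kcal/mol to 26.9 kcal/mol. On those barriers, the endo path is favoured over the exo path, of the paths computed.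

Now the second question. Before you read any charges or bond orders, fix the terms: charges are IAO charges and bond orders are Wiberg bond orders in the IAO basis, at B3LYP-D3(BJ)/def2-SVP. Where on the path do the two structures stand? The transition state is central in both paths. And the two breaking bonds? The two paths are about the same in the share of its change in bond order that C8-S3 has made, the share of its change in bond order that C1-O7 has made, the charge on C8 and the charge on C1, all at the transition state.

What is left to compare? Look at O7 and S3, the two atoms that leave bonded to each other. The calculation has O7 with a charge of -0.70 e at the endo transition state, beside O7 with a charge of -0.68 e at the exo transition state. At sulfur, the charge on S3 at the exo transition state, 1.24 e, is more negative than that at the endo transition state, 1.27 e.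

Finally, you can set the geometry's own barriers beside that gap: the barrier in electronic energy above the reactant at its lowest located minimum at B3LYP-D3(BJ)/def2-SVP in the gas phase on the exo path, 21.3 kcal/mol, is higher than that on the endo path, 17.9 kcal/mol.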